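`C[Si](C)(C)C[C:1](=O)[O:9]/[CH:8]=[CH:5]\[CH:4]=[N:2]\C`

Both reactions run on the same chain and do the same job. N2 carries a methyl group and is double-bonded to C4, C4 is joined to C5, C5 is double-bonded to C8, and C8 carries O9, the oxygen of an ester whose carbonyl carbon is C1. Here is the reaction with the labels in place: `C[Si](C)(C)C[C:1](=O)[O:9]/[CH:8]=[CH:5]\[CH:4]=[N:2]\C>>C[Si](C)(C)C[C:1](=O)[N:2](C)/[CH:4]=[CH:5]\[CH:8]=[O:9]`. An acyl group walks from oxygen to nitrogen along that chain. N2-C1 forms and O9-C1 breaks. In the same step C4-C5 and C8-O9 rise to double bonds, N2-C4 and C5-C8 drop to single bonds, and the chain ends as an amide at one end and an aldehyde at the other.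

One thing changes, and it is the group on C1. In the (trimethylsilyl)methyl member, `C/[N:2]=[CH:4]/[CH:5]=[CH:8]\[O:9][C:1](=O)C[Si](C)(C)C`, C1 is bonded to a methylene carbon that bears the silicon. In the 4-pyridyl member, `C/[N:2]=[CH:4]/[CH:5]=[CH:8]\[O:9][C:1](=O)c1ccncc1`, C1 is bonded to the ring carbon opposite the ring nitrogen. The swap therefore sits directly on the atom that gains one bond and loses another. What does it do to the barrier, and what does it do to the transition state?

Energies come in at this point, and unless something else is named, an energy here is an electronic energy at ωB97M-V/def2-TZVP on geometries from B3LYP-D3(BJ)/def2-SVP in the gas phase, and a barrier is counted from the reactant at its lowest located minimum. From the (trimethylsilyl)methyl member to the 4-pyridyl member the barrier in electronic energy above the reactant at its lowest located minimum at ωB97M-V/def2-TZVP//B3LYP-D3(BJ)/def2-SVP in the gas phase goes down by 3.7 kcal/mol, from 16.7 kcal/mol to 13.0 kcal/mol.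

Now the two transition states, where the charges are IAO charges and the bond orders are of Wiberg's kind, in the IAO basis, at B3LYP-D3(BJ)/def2-SVP. The transition state is early in both members. The group sits on C1, and the bond to ask about next is N2-C1, the new one at that carbon. How far has it come in each member, and what charge does N2 carry? Then comes O9-C1, the old one at the same carbon. How far has it gone, and what charge stands on O9 and on C1? The two members are about the same in the mean share of their change in bond order that the two forming and breaking bonds have made, the charge on N2, the charge on O9 and the charge on C1, all at the transition state.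

How evenly do the two bonds change within each member? The synchronicity at the transition state of the (trimethylsilyl)methyl member, 0.85, is larger than that at the transition state of the 4-pyridyl member, 0.79.

Where does each step end? Both finish with the acyl group on N2 and the aldehyde at C8. The reaction energy in electronic energy between the separate, relaxed molecules of the two sides at ωB97M-V/def2-TZVP//B3LYP-D3(BJ)/def2-SVP in the gas phase for the (trimethylsilyl)methyl member, -3.3 kcal/mol, and that for the 4-pyridyl member, -3.8 kcal/mol, are about the same.

Last, a second look at the two barriers. The barrier in electronic energy above the reactant at its lowest located minimum at B3LYP-D3(BJ)/def2-SVP in the gas phase for the (trimethylsilyl)methyl member, 13.7 kcal/mol, is higher than that for the 4-pyridyl member, 11.4 kcal/mol.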